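How close can a forecast made from the structures alone come to the transition state of this step?

Start with what the forecaster had in hand. It could see the structures, the bonds that change, the level, the medium and what was asked, and it could see no number of the calculation. The step as drawn is `C[CH:8]=[N+:3]=[N-:9].COC(=O)C[C:2]#[CH:4]>>COC(=O)C[C:2]1=[CH:4][C@H:8](C)[N:3]=[N:9]1`.

The step drawn here, read from left to right, is a 1,3-dipolar cycloaddition of a diazo compound to an alkyne.

Partner A is `C[CH:8]=[N+:3]=[N-:9]`, which bears N3, C8 and N9, and partner B is `[CH:4]#[C:2]CC(=O)OC`, which bears C2 and C4.

Read the drawing first. C8 carries a methyl group and a hydrogen, C2 carries a methylene with the ester group on it, and C4 carries a hydrogen. C8-C4 and N9-C2 are the two new bonds, and the product holds a ring of five atoms: C2, C4, C8, N3 and N9. C8-N3 drops to a single bond, and C2-C4 drops from a triple to a double bond.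

From here the reasoning is the forecaster's. The forecaster reasoned that the methyl group on C8 would help the reaction a little by raising the filled orbital of partner A. It expected the ester group to act only weakly through induction, since the methylene would insulate it from the triple bond. The substituent on C2 should lower the reactivity of the alkyne somewhat. The forecaster concluded that the barrier should be close to that of a simple diazo compound with a plain alkyne.

Then it turned to the geometry. It expected C8-C4 to lead, with the nucleophilic diazo carbon meeting the electrophilic alkyne end. It reasoned that N9-C2 should lag and stay the longer contact, because that bond would involve the substituted carbon and nitrogen would be less nucleophilic here. It also expected an early transition state, since both forming bonds should still be long and the reaction should be strongly exothermic.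

Now to the calculation. Unless something else is named, an energy here is an electronic energy at ωB97M-V/def2-TZVP on geometries from B3LYP-D3(BJ)/def2-SVP in the gas phase and a barrier is counted from the separated molecules.

Across the drawn step the calculation finds a -61.5 kcal/mol reaction energy in electronic energy between the separate, relaxed molecules of the two sides at ωB97M-V/def2-TZVP//B3LYP-D3(BJ)/def2-SVP in the gas phase.

The climb can be split into the cost of bending each partner and the attraction between the bent partners. The 14.9 kcal/mol of electronic energy to distort partner A, the 8.3 kcal/mol of electronic energy to distort partner B and the electronic interaction energy of -12.5 kcal/mol between them add up to the barrier of 10.7 kcal/mol in electronic energy above the separated molecules at B3LYP-D3(BJ)/def2-SVP in the gas phase.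

The calculation's main figure is a barrier that comes to 13.7 kcal/mol in electronic energy above the separated molecules at ωB97M-V/def2-TZVP//B3LYP-D3(BJ)/def2-SVP in the gas phase. The blind forecast of 15.0 kcal/mol for the barrier in electronic energy above the separated molecules at ωB97M-V/def2-TZVP//B3LYP-D3(BJ)/def2-SVP in the gas phase turned out 1.3 kcal/mol too high, which counts as a hit.

Next, the geometry of the saddle point. The optimised structure has a C8-C4 distance of 2.24 Å at the transition state. The forecast of 2.22 Å for C8-C4 turned out 0.02 Å too short, which counts as a hit.

The contact at the nitrogen end of the diazo group comes out as an N9-C2 distance of 2.40 Å. The forecast of 2.60 Å for N9-C2 turned out 0.20 Å too long.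

On the product side the ring has closed, with a C8-C4 distance of 1.49 Å at the product end of the path and an N9-C2 distance of 1.44 Å.

One question remains: how far have the bonds come at the saddle point? Charges are IAO charges and bond orders are Wiberg bond orders in the IAO basis, at B3LYP-D3(BJ)/def2-SVP.

The two new bonds appear as C8-C4 with a bond order of 0.30 at the transition state and N9-C2 with a bond order of 0.22. The same structure has C8-N3 with a bond order of 1.31, C4-C2 with a bond order of 2.58 and N3-N9 with a bond order of 2.29.

C8-C4 stands at 29% of its change in bond order, and N9-C2 stands at 20% of its change in bond order. On average the two forming bonds stand at 25% of their change in bond order.

The blind forecast that the transition state would be early holds: the transition state is early.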